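`C[C:7](=[O:2])[C:3](c1ccco1)=[C:9]=[O:6].CO[C:1]#[CH:8]>>CO[c:1]1[o:2][c:7](C)[c:3](-c2ccco2)[c:9](=[O:6])[cH:8]1`

`C[C:7](=[O:2])[C:3](c1ccco1)=[C:9]=[O:6].C[C:1]#[CH:8]>>C[c:7]1[o:2][c:1](C)[cH:8][c:9](=[O:6])[c:3]1-c1ccco1`

One class holds both reactions shown: taken from left to right as drawn, either one is a [4+2] cycloaddition of an alpha-oxoketene with an alkyne to a 4H-pyran-4-one.

The methoxy member and the methyl member have the same alpha-oxoketene on the left-hand side. In it, C3 carries a furan ring and is bonded to two further carbons: C7, the acetyl carbon with its double bond to O2, and C9, the ketene carbon with double bonds to C3 and O6. Its partner on the left-hand side of each member is a terminal alkyne with the triple bond C1-C8, in which C8 carries hydrogen and C1 carries the group that varies. The right-hand side of each member is a single molecule with a six-membered ring of O2, C1, C8, C9, C3 and C7. Two bonds are new on that side, O2-C1 and C9-C8, and they close the ring. No pair of atoms bonded on the left-hand side is parted on the right-hand side. O2-C7 drops to a single bond, C3-C9 drops to a single bond, and C7-C3 rises to a double bond. The triple bond C1-C8 of the left-hand side is a double bond on the right-hand side. The one group changed from member to member stands on C1: a methoxy group, attached through its oxygen, in the methoxy member, and a methyl group in the methyl member. On both sides it sits directly on C1, an atom whose bonds change. On the left-hand side its neighbour across the triple bond is C8; on the right-hand side C1 is a ring carbon between O2 and C8, and C9 lies two bonds from C1 along the ring.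

What is compared throughout is the electronic reaction energy in the gas phase; reactants and products keep the structures optimised at B3LYP-D3(BJ)/def2-SVP, at whichever level their energy is computed; which member has the lower, that is the more negative, reaction energy is said only for differences above 1.0 kcal/mol; both reaction energies are defined alike: the difference between the separate, relaxed molecules of the two sides, with the left-hand side subtracted.

At B3LYP/def2-SVP, -72.7 kcal/mol is computed as the reaction energy of the methoxy member, -60.9 kcal/mol as that of the methyl member; the difference comes to 11.8 kcal/mol, and the lower value belongs to the methoxy member.

The methoxy member's reaction energy at B3LYP-D3(BJ)/def2-SVP amounts to -79.2 kcal/mol, the methyl member's to -67.2 kcal/mol: the methoxy member is lower in reaction energy by 12.0 kcal/mol.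

The difference, the methyl member's reaction energy less the methoxy member's, is itself a reaction energy: that of a formal exchange, the methyl member's reaction run forwards and the methoxy member's run backwards.

From B3LYP/def2-SVP to B3LYP-D3(BJ)/def2-SVP, -6.5 kcal/mol is the shift of the methoxy member's reaction energy and -6.3 kcal/mol that of the methyl member's: the difference goes from +11.8 kcal/mol to +12.0 kcal/mol, a change of 0.2 kcal/mol.

The count for this class covers 333 pairs built from 229 reactions: 0.3 kcal/mol is the median size of a difference's change, 6.0 kcal/mol that of a reaction energy's shift; in eight pairs out of ten the change is 0.9 kcal/mol or less; of 228 pairs with a lower member at B3LYP/def2-SVP, that member is still the lower at B3LYP-D3(BJ)/def2-SVP in 212, the other one in none, and the call is too close in 16; that count includes this pair.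

Given a further pair from this class, the difference at B3LYP/def2-SVP is kept as the estimate at B3LYP-D3(BJ)/def2-SVP, with 0.9 kcal/mol either way covering eight cases out of ten; in 212 of the 228 ranked pairs the lower member stays the same; single reaction energies are shifted at least twice as much, 6.0 kcal/mol against 0.3 kcal/mol in the median; the counts compare one setting with the other and give no verdict on either level.

In this pair the difference changes by 0.2 kcal/mol, within the rule's 0.9 kcal/mol; the ranking is the same both times: the methoxy member lies lower at B3LYP/def2-SVP and at B3LYP-D3(BJ)/def2-SVP.

How often such an estimate holds was counted on some computed cases of the class; for further cases it may hold less often.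

The reaction energies are better taken from ωB97M-V/def2-TZVP, which on the same geometries gives -73.0 kcal/mol for the methoxy member and -59.9 kcal/mol for the methyl member.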